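`Fc1ccccc1[C:8]#[N+:7][S-:6].CS[C:9]#[C:1]C>>CS[c:9]1[c:8](-c2ccccc2F)[n:7][s:6][c:1]1C`

`Fc1c(F)c(F)c([C:8]#[N+:7][S-:6])c(F)c1F.CS[C:9]#[C:1]C>>CS[c:9]1[c:8](-c2c(F)c(F)c(F)c(F)c2F)[n:7][s:6][c:1]1C`

Read from left to right, both reactions drawn here are of one class: each is a 1,3-dipolar cycloaddition of a nitrile sulfide to an alkyne.

The single change between the two reactions is the aryl group on C8. In the 2-fluorophenyl member this group is a benzene ring with one fluorine atom, which stands on a ring carbon adjacent to the carbon bonded to C8. In the pentafluorophenyl member the benzene ring has a fluorine atom on each of its five other ring carbons. C8 takes up a new bond in the reaction, and the changed group stands directly on that reacting atom; no fluorine atom is bonded to a reacting atom. In both members the nitrile sulfide is a chain of C8, N7 and S6, drawn with a triple bond C8-N7, a positive charge on N7 and a negative charge on S6. The partner is the same molecule in both: an alkyne with the triple bond C9-C1, a methylsulfanyl group on C9 and a methyl group on C1. Two bonds form, C8-C9 and S6-C1, and none breaks as drawn. C8-N7 and C9-C1, triple in the reactants, are ring bonds in the products. Each product is an isothiazole, a five-membered ring in which sulfur and nitrogen are neighbours. Its ring runs S6, N7, C8, C9, C1 and back to S6, and the bond N7-S6 stands in both reactant and product.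

The two barriers have the same kind of zero: the separated molecules; one set of geometries, from B3LYP-D3(BJ)/def2-SVP, serves both levels; no lower barrier is named where the two lie within 1.0 kcal/mol; electronic energy and the gas phase apply to every barrier here.

At M06-2X/def2-TZVP the calculation gives 13.6 kcal/mol for the 2-fluorophenyl member and 11.9 kcal/mol for the pentafluorophenyl member; between the two lies a gap of 1.7 kcal/mol, the pentafluorophenyl member being the lower.

The barriers at ωB97M-V/def2-TZVP are 10.9 kcal/mol for the 2-fluorophenyl member and 9.1 kcal/mol for the pentafluorophenyl member; the gap is 1.8 kcal/mol, and the lower barrier is the pentafluorophenyl member's.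

Set against M06-2X/def2-TZVP, ωB97M-V/def2-TZVP moves the 2-fluorophenyl member's barrier by -2.7 kcal/mol and the pentafluorophenyl member's by -2.8 kcal/mol: the gap (the pentafluorophenyl member's barrier less the 2-fluorophenyl member's) goes from -1.7 kcal/mol to -1.8 kcal/mol and so moves by 0.1 kcal/mol.

With 363 pairs of 281 reactions of this class counted, the sizes of the moves have these medians: 1.9 kcal/mol for a barrier, 0.1 kcal/mol for a gap; for eight of ten gaps the move is 0.4 kcal/mol or less; of the 131 pairs whose gap is called at M06-2X/def2-TZVP, the order at ωB97M-V/def2-TZVP is the same in 108, the reverse in none and too close to call in 23; this pair is one of those counted.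

When a further pair of the class is taken up, the gap at ωB97M-V/def2-TZVP is estimated as the gap at M06-2X/def2-TZVP, plus or minus 0.4 kcal/mol in eight cases of ten; the barriers themselves move at least twice as far: 1.9 kcal/mol in the median against 0.1 kcal/mol; the 0.4 kcal/mol comes from the spread of the gaps' moves and says nothing of the error of either level.

Worked on this pair: a move of 0.1 kcal/mol, within the allowance of 0.4 kcal/mol; and the order stands: the lower barrier is the pentafluorophenyl member's at M06-2X/def2-TZVP and at ωB97M-V/def2-TZVP.

How often such an estimate holds was counted on some computed cases of the class; for further cases it may hold less often.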